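How far along its path does the saddle point of this step lie, and does this step go with the others of its class?

Let us begin with the drawing, where the groups on the reacting atoms can be read directly: `CC(=O)c1ccc([C@H:3]2[CH:5]=[CH:8][CH2:1]2)cc1>>CC(=O)c1ccc(/[CH:3]=[CH:5]\[CH:8]=[CH2:1])cc1`. On the left, C3 carries one hydrogen and a phenyl ring, and that phenyl ring bears an acetyl group in the para position. The acetyl group sits on none of the reacting atoms: its link to C3 runs through the phenyl ring. C3 is also the one stereocentre drawn in the molecule. Its two ring neighbours are C5 and C1. C5 and C8 each carry one hydrogen and no other group, and C1 is a methylene carbon with two hydrogens. The phenyl ring is therefore the only substituent on these carbons, and it stands on C3, next to both C5 and C1. The carbons C3, C5, C8 and C1 make up a four-membered ring, with a double bond between C5 and C8.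

The step drawn here, read from left to right, is an electrocyclic ring opening of a cyclobutene.

Now walk through the bonds from left to right. One bond breaks: C3-C1. With that bond gone the ring is open, and the carbons run in a chain from C3 through C5 and C8 to C1. C3-C5 rises to a double bond. C8-C1 rises to a double bond. C5-C8 drops to a single bond. No bond forms between atoms that were apart in the drawing of the reactant, apart from these changes of order along the chain. On the right, C1 is a terminal methylene bound to C8. C3 keeps its hydrogen and its phenyl ring, and it is no longer a stereocentre. The double bond C3-C5 is drawn cis, with the phenyl ring on C3 and the C8 arm on C5 on the same side. The phenyl ring and the acetyl group change none of their bonds, and the product is a diene that carries the acetyl-bearing phenyl ring at its C3 end.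

How far a bond has come means the share that it has made of its change in Wiberg bond order between the path's two ends; energies are electronic, at B3LYP-D3(BJ)/def2-SVP, in the gas phase, counted from the minimum at the reactant end of the path. 34.7 kcal/mol up to the saddle point, -9.7 kcal/mol from end to end of the path. At the saddle point C3-C1 measures 2.20 Å (bond order 0.55). The 210 steps of its class, computed alike, have a median of 45% for how far the breaking bond has come at the saddle point, and eight of ten lie between 41% and 49%; here it is 47%: this step lies inside that span. These steps split at their median reaction energy, -9.5 kcal/mol: the more downhill half has its saddle points at a median of 46%, the other half at 43%: 3 points apart, the more downhill half the further along, but step by step no tie bears it out (a correlation of +0.08 between reaction energy and progress): in this class the two halves do not part clearly; this step is of the more downhill half. Beside two other classes computed alike, from the most downhill on, each with its median reaction energy and the median of how far the bonds have come at its saddle points: 118 steps of the kind a 1,3-dipolar cycloaddition of a nitrile oxide to an alkyne: -76.2 kcal/mol, 18%; 54 steps of the kind a ring closure of an alpha-diazoimine to a 1,2,3-triazole: -22.4 kcal/mol, 20%; this step's own class, 210 steps: -9.5 kcal/mol, 45%. A next step of this step's class has 4 points to allow for around the class's median: eight of ten or more of its steps keep within that.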